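`O=[C:6]1[CH2:9][CH:2]=[CH:4][CH2:5][O:7]1>>O=[C:6]=[O:7].[CH2:9]=[CH:2][CH:4]=[CH2:5]`

`CC(=O)N(C)[C:2]1=[CH:4][CH2:5][O:7][C:6](=O)[CH2:9]1>>CC(=O)N(C)[C:2]([CH:4]=[CH2:5])=[CH2:9].O=[C:6]=[O:7]`

The two reactions drawn here belong to one class: read from left to right, each is a retro-hetero-Diels-Alder loss of carbon dioxide from a 3,6-dihydro-2-pyranone to a diene.

Single change between the two structures: on C2, the hydrogen member carries a hydrogen atom and the acetyl(methyl)amino member carries an acetyl(methyl)amino group, bonded through its nitrogen, which also holds a methyl group and an acetyl group. Each reactant is a six-membered cyclic ester. Going round the ring: carbonyl carbon C6, methylene C9, alkene carbons C2 and C4, methylene C5, ring oxygen O7, and back to C6. Both reactions break two ring bonds, C9-C6 and C5-O7. No bond forms between atoms that are unbonded in the reactant. C2-C4 drops to a single bond, while C9-C2 and C4-C5 each rise to a double bond. O7-C6 rises to a double bond too. C2 neither gains nor loses a neighbour. It sits next to C9, which loses its bond to C6, so the changed group stands one atom away from a breaking bond. The ring comes apart into two products. C6 leaves with O7 and its carbonyl oxygen as carbon dioxide. C9, C2, C4 and C5 make up the diene: plain butadiene for the hydrogen member, and for the acetyl(methyl)amino member a diene with the group on its inner carbon C2.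

Both kinds of energy are computed on one set of geometries, optimised at B3LYP-D3(BJ)/def2-SVP, with the harmonic frequencies from there; for either member a barrier is the height above the reactant at its lowest located minimum; no lower barrier is named where the two lie within 1.0 kcal/mol; the level B3LYP-D3(BJ)/def2-SVP and the gas phase apply to every barrier here; to get the zero-point-corrected energy, the harmonic vibrations' zero-point energy is added to the electronic energy.

In electronic energy the barrier is 40.3 kcal/mol for the hydrogen member and 32.9 kcal/mol for the acetyl(methyl)amino member: the acetyl(methyl)amino member has the lower barrier, by 7.4 kcal/mol.

The barriers in the zero-point-corrected energy are 37.9 kcal/mol for the hydrogen member and 30.9 kcal/mol for the acetyl(methyl)amino member: the two lie 7.0 kcal/mol apart, and the acetyl(methyl)amino member has the lower barrier.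

Between electronic energy and the zero-point-corrected energy the two barriers move by -2.4 kcal/mol (the hydrogen member) and -2.0 kcal/mol (the acetyl(methyl)amino member): the gap (the acetyl(methyl)amino member's barrier less the hydrogen member's) goes from -7.4 kcal/mol to -7.0 kcal/mol and so moves by 0.4 kcal/mol.

Across 387 counted pairs of 306 reactions in this class, the median size of a barrier's move is 2.5 kcal/mol, that of a gap's move 0.1 kcal/mol; 0.4 kcal/mol or less is the move of eight gaps in ten; the order that is called in electronic energy, in 267 pairs, stands in the zero-point-corrected energy in 257, is turned round in none and is too close to call in 10; the count takes in this pair too.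

Should a further pair of this class come up, the gap in electronic energy carries over to the zero-point-corrected energy as it is, within 0.4 kcal/mol in eight cases of ten; a single barrier is another matter: its median move, 2.5 kcal/mol, is at least twice the gap's, 0.1 kcal/mol; how true the harmonic treatment is lies outside these numbers.

For this pair the gap's move is 0.4 kcal/mol: within the 0.4 kcal/mol that covers eight cases of ten; the acetyl(methyl)amino member has the lower barrier in electronic energy and in the zero-point-corrected energy alike: the order holds.

How often such an estimate holds was counted on some computed cases of the class; for further cases it may hold less often.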